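`C/[N:3]=[N+:8](\C)[N-:9]C1CC1.FC[C:7]#[CH:2]`

Both reactions use the same alkyne, `C#CCF`, and the same three-nitrogen chain N3, N8, N9, with a methyl group on N3 and another on N8. The cyclopropyl reaction runs `C/[N:3]=[N+:8](\C)[N-:9]C1CC1.FC[C:7]#[CH:2]>>C[N:3]1[N:8](C)[N:9](C2CC2)[CH:2]=[C:7]1CF`, the acetyl reaction `CC(=O)[N-:9]/[N+:8](C)=[N:3]/C.FC[C:7]#[CH:2]>>CC(=O)[N:9]1[N:8](C)[N:3](C)[C:7](CF)=[CH:2]1`. N8 carries the formal positive charge and N9 the formal negative one. In both, two bonds form, N3-C7 and N9-C2, and a ring of five atoms closes. C7 is the alkyne carbon that bears the fluoromethyl group, C2 is the end carbon with its hydrogen, and the orientation is the same in the two products. N3-N8 drops to a single bond, and the triple bond C7-C2 ends as a double bond.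

The one change is the group on N9: a cyclopropyl group, joined through a ring carbon, or an acetyl group, joined through its carbonyl carbon. N9 gains a bond in this step, and the change sits right on that reacting atom. Before I choose a substrate, I want two answers. What does the swap do to the barrier? And what does it do to the reacting atoms at the transition state?

For the energies, unless something else is named, an energy here is an electronic energy at ωB97M-V/def2-TZVP on geometries from B3LYP-D3(BJ)/def2-SVP in the gas phase, and a barrier is counted from the separated molecules. On the barrier, from the acetyl member to the cyclopropyl member the barrier in electronic energy above the separated molecules at ωB97M-V/def2-TZVP//B3LYP-D3(BJ)/def2-SVP in the gas phase goes up by 3.5 kcal/mol, from 10.5 kcal/mol to 14.0 kcal/mol. The method behind the geometries gives its own pair of barriers: the barrier in electronic energy above the separated molecules at B3LYP-D3(BJ)/def2-SVP in the gas phase for the cyclopropyl member, 9.8 kcal/mol, is higher than that for the acetyl member, 5.0 kcal/mol.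

Now to the transition state of each member. For what comes next, by bond order is meant the Wiberg bond order in the IAO basis, by charge the IAO charge, at B3LYP-D3(BJ)/def2-SVP. The transition state is early in both members. Start with N9-C2, the new bond on the atom that carries the group. The two members are about the same in the N9-C2 distance, the charge on C7 and the charge on C2, all at the transition state. Then N3-C7 at the other end of the chain, set beside N9-C2 within each member: N3-C7 at the transition state of the acetyl member, 2.21 Å, is longer than N9-C2, 2.12 Å, and N3-C7 at the transition state of the cyclopropyl member, 2.18 Å, is longer than N9-C2, 2.09 Å.

Where does each step end? The reaction energy in electronic energy between the separate, relaxed molecules of the two sides at ωB97M-V/def2-TZVP//B3LYP-D3(BJ)/def2-SVP in the gas phase for the acetyl member, -67.2 kcal/mol, is lower than that for the cyclopropyl member, -58.9 kcal/mol.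

Back to the atom that carries the group: the charge on N9 at the transition state of the acetyl member, -0.27 e, is more negative than that at the transition state of the cyclopropyl member, -0.23 e. And N3, at the other end of the chain? The charge on N3 at the transition state of the cyclopropyl member, -0.25 e, is more negative than that at the transition state of the acetyl member, -0.19 e. Does the charge on N3 go along with the barrier in this pair? In this pair the lower barrier in electronic energy above the separated molecules at ωB97M-V/def2-TZVP//B3LYP-D3(BJ)/def2-SVP in the gas phase goes with the less negative charge on N3 at the transition state.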